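`C[C@@:6]1(c2cccnc2)[CH2:4][C:3](=O)[O:5]1`

Start with what sits where. C6 carries a methyl group and a pyridyl ring, and it is bonded to C4 and O5 inside a four-membered ring. C4 is a methylene that sits between C6 and C3. C3 is the carbonyl carbon, and it is bonded to O5, the ring oxygen. That makes `C[C@@:6]1(c2cccnc2)[CH2:4][C:3](=O)[O:5]1` a beta-lactone with the pyridyl ring on the carbon next to the ring oxygen. The products are the alkene `[CH2:4]=[C:6](C)c1cccnc1` and carbon dioxide, `O=[C:3]=[O:5]`. Two bonds break, C4-C3 and C6-O5. C4-C6 rises to a double bond in the alkene, and O5-C3 rises to a double bond in carbon dioxide. The four ring atoms end up in two separate molecules.

From the structures the forecaster reasoned that C6-O5 was the weaker and more polarized of the two breaking bonds. The methyl group and the pyridyl ring on C6 should both stabilize positive character there as that bond stretches. The carbonyl carbon should keep hold of O5 in a carboxylate-like fragment. The forecaster concluded that C6-O5 would change earlier along the path and that C4-C3 would lag in the same transition state. It expected a single transition state and no intermediate, and it expected the path to run in one stage. The forecaster assumed a strongly exothermic reaction that would release a very stable carbon dioxide molecule. It reasoned that the transition state should therefore be early. The forecaster argued that two bonds would have to stretch at once, and it expected the groups on C6 to lower the resulting barrier. It then guessed a value for that barrier.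

Now the path itself, walked from the reactant end to the product end. For all of it, the level is B3LYP-D3(BJ)/def2-SVP in the gas phase and the energies are given in electronic energy, unless something else is named; a barrier is counted from the minimum at the reactant end of the path. By bond order is meant the Wiberg bond order in the IAO basis. Two distances are worth watching all the way, C4-C3 and C6-O5, each with its bond order beside it. A point on the climb shows where those two bonds stand: at 24% of the stretch of the path in which the bonds change the electronic energy at B3LYP-D3(BJ)/def2-SVP in the gas phase is 20.0 kcal/mol above the minimum at the reactant end of the path, with C4-C3 at 1.53 Å (bond order 0.91), C6-O5 at 1.93 Å (0.58).

Then on to the top, with the same two bonds in view. Where does the transition state lie, and what does the ring look like there? The transition state comes at 56% of the stretch of the path in which the bonds change, and at 56% of the stretch of the path in which the bonds change the electronic energy at B3LYP-D3(BJ)/def2-SVP in the gas phase is 31.3 kcal/mol above the minimum at the reactant end of the path, with C4-C3 at 1.70 Å (bond order 0.66), C6-O5 at 2.27 Å (0.14).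

Now the height of that top. The climb comes out as a 31.3 kcal/mol barrier in electronic energy above the minimum at the reactant end of the path at B3LYP-D3(BJ)/def2-SVP in the gas phase. Beside it stands a 37.5 kcal/mol barrier in electronic energy above the minimum at the reactant end of the path at ωB97M-V/def2-TZVP//B3LYP-D3(BJ)/def2-SVP in the gas phase. On the height, the blind forecast of 38.0 kcal/mol for the barrier in electronic energy above the minimum at the reactant end of the path at B3LYP-D3(BJ)/def2-SVP in the gas phase lies 6.7 kcal/mol over the calculated value. The blind forecast that the transition state would be early does not hold: judged by how far the bond changes have come, the transition state is central.

Next question for these notes: do the two bonds change together or one after the other? C6-O5 reaches half of its change at 36% of the stretch of the path in which the bonds change, and C4-C3 reaches half of its change at 65% of that stretch. At the transition state, C6-O5 is further along than C4-C3. Regarding the sequence, the blind forecast that C6-O5 would change before C4-C3 along the path holds: along the path C4-C3 lags behind C6-O5.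

What is left of the ring near the product end of that stretch? At 96% of the stretch of the path in which the bonds change the electronic energy at B3LYP-D3(BJ)/def2-SVP in the gas phase is 6.8 kcal/mol above the minimum at the reactant end of the path, with C4-C3 at 2.22 Å (bond order 0.11), C6-O5 at 2.50 Å (0.01). Final line of these notes, the shape of the whole path: the blind forecast that the path would run in one stage holds: the path has a single stage.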